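Which way round does this diazo compound add to this alkene, and what does each way ask for at its transition state?

Good question. Let us read the drawings before any number. The diazo partner is `C[C:9](C)=[N+:4]=[N-:7]`. Its carbon C9 carries two methyl groups and is bonded to N4, and N4 is bonded to the terminal nitrogen N7, which carries no group at all. The alkene is `COC(=O)O[CH:2]=[C:6](C)C`. Its double bond joins C2 and C6. C2 carries one hydrogen and the oxygen of the methyl carbonate group, while C6 carries two methyl groups.

Three atoms of the diazo partner and two of the alkene close a ring of five atoms, and the two partners can meet in two orientations. On one path C9 bonds to C6 and N7 bonds to C2, and this path goes by the name methyl-bearing carbon at carbon: `C[C:9](C)=[N+:4]=[N-:7].COC(=O)O[CH:2]=[C:6](C)C>>COC(=O)O[C@H:2]1[N:7]=[N:4][C:9](C)(C)[C:6]1(C)C`. In its product C9 and C6 stand side by side in the ring, each with two methyl groups, and C2 is bonded to N7. On the other path C9 bonds to C2 and N7 bonds to C6, and this path goes by the name methyl-bearing carbon at nitrogen: `C[C:9](C)=[N+:4]=[N-:7].COC(=O)O[CH:2]=[C:6](C)C>>COC(=O)O[CH:2]1[C:9](C)(C)[N:4]=[N:7][C:6]1(C)C`. In its product C2 stands between C9 and C6, and the two carbons with methyl groups are apart. On both paths two bonds form, C9-N4 drops to a single bond, and C2-C6 drops to a single bond.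

What could one say from these structures alone? The forecaster reasoned that joining C9 to C6 would press four methyl groups against each other in the forming ring. It reasoned that the other path would give the slim terminal nitrogen to the substituted C6. The forecaster argued that the diazo carbon should bond to C2, with a larger orbital coefficient on C2 in the accepting orbital of the alkene. The forecaster expected that the path joining C9 to C2 and N7 to C6 would have the lower barrier, and it judged that the margin would be moderate.

Unless the sentence names something else, read every energy as electronic energy at ωB97M-V/def2-TZVP on geometries from B3LYP-D3(BJ)/def2-SVP in the gas phase and every barrier as measured from the separated molecules. The blind forecast that the methyl-bearing carbon at nitrogen path would have the lower barrier holds: the barrier in electronic energy above the separated molecules at ωB97M-V/def2-TZVP//B3LYP-D3(BJ)/def2-SVP in the gas phase on the methyl-bearing carbon at carbon path, 17.7 kcal/mol, is higher than that on the methyl-bearing carbon at nitrogen path, 12.9 kcal/mol. As for the size of the gap, the blind forecast of 4.0 kcal/mol for the gap by which the methyl-bearing carbon at nitrogen path would lie below the other, both barriers taken in electronic energy above the separated molecules at ωB97M-V/def2-TZVP//B3LYP-D3(BJ)/def2-SVP in the gas phase, came out 0.8 kcal/mol too small, which counts as a hit.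

Now let us walk along each path to its saddle point, and for that we need one more convention: by bond order is meant the Wiberg bond order in the IAO basis, at B3LYP-D3(BJ)/def2-SVP.

Begin with the methyl-bearing carbon at carbon path. Its saddle point shows lengths of 2.31 Å for C9-C6 and 2.22 Å for N7-C2 at the transition state of the methyl-bearing carbon at carbon path. Measured in bond order, C9-C6 stands at 35% of its change in bond order, and N7-C2 stands at 33% of its change in bond order. C9-C6 and N7-C2 are about equally far along at the transition state of the methyl-bearing carbon at carbon path.

Now turn to the methyl-bearing carbon at nitrogen path, where the new bonds are C9-C2 and N7-C6. Its saddle point shows lengths of 2.28 Å for C9-C2 and 2.24 Å for N7-C6 at the transition state of the methyl-bearing carbon at nitrogen path. Measured the same way, C9-C2 stands at 34% of its change in bond order, and N7-C6 stands at 30% of its change in bond order. C9-C2 and N7-C6 are about equally far along at the transition state of the methyl-bearing carbon at nitrogen path.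

Put the two saddle points next to each other, and ask where they stand on their paths. The transition state is early in both paths.

Next, set the two saddle points beside each other in energy, counted from the common zero of the two separated partners. In the calculation, the barrier in electronic energy above the separated molecules at ωB97M-V/def2-TZVP//B3LYP-D3(BJ)/def2-SVP in the gas phase of the methyl-bearing carbon at carbon path lies 4.8 kcal/mol above that of the methyl-bearing carbon at nitrogen path. The methyl-bearing carbon at nitrogen path is favoured over the methyl-bearing carbon at carbon path, of the paths computed.

The two ring products can be compared as well, and here the question is how each one stands against the starting molecules. For these two products, the reaction energy in electronic energy between the separate, relaxed molecules of the two sides at ωB97M-V/def2-TZVP//B3LYP-D3(BJ)/def2-SVP in the gas phase on the methyl-bearing carbon at nitrogen path, -43.8 kcal/mol, is lower than that on the methyl-bearing carbon at carbon path, -40.1 kcal/mol.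

One comparison remains, and you can weigh it yourself against the gap above. For the same two transition states, the barrier in electronic energy above the separated molecules at B3LYP-D3(BJ)/def2-SVP in the gas phase on the methyl-bearing carbon at carbon path, 14.4 kcal/mol, is higher than that on the methyl-bearing carbon at nitrogen path, 9.4 kcal/mol.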